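Start with the bonds you have to make and break in this reaction: `C[C:5](=[O:4])[C:9](C1CCC1)=[C:3]=[O:6].C[CH:7]=[O:8]>>C[C:5]1=[C:9](C2CCC2)[C:3](=[O:6])[O:8][C@H:7](C)[O:4]1`. The step drawn here, read from left to right, is a [4+2] cycloaddition of an alpha-oxoketene with a carbonyl compound to a 1,3-dioxin-4-one.

Which bonds are new? There are two, O4-C7 and C3-O8, and they are the two links between the molecules. O4-C7 forms between the oxygen of the acetyl group and the carbon of the aldehyde. C3-O8 forms between the central carbon of the ketene and the oxygen of the aldehyde. And what breaks? No pair of atoms loses its connection altogether; what you read off the drawing is a shift of double bonds. C5-O4, the double bond of the acetyl group, drops to a single bond. C9-C3, the carbon-carbon double bond of the ketene, drops to a single bond. C7-O8, the double bond of the aldehyde, drops to a single bond. C5-C9, a single bond in `C[C:5](=[O:4])[C:9](=[C:3]=[O:6])C1CCC1`, rises to a double bond. C3-O6 is drawn as a double bond on both sides of the arrow, so the drawing shows you no change there.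

What do you get? Walk round the ring of the product `C[C:5]1=[C:9](C2CCC2)[C:3](=[O:6])[O:8][C@H:7](C)[O:4]1`: C5, C9, C3, O8, C7, O4, and back to C5. Both O4 and O8 end up bonded to C7, which stands between them in the ring, and C5-C9 is the double bond of that ring.

Now, what sits on the reacting atoms? C5 bears a methyl group. C9 bears a cyclobutyl group, joined through one of its ring carbons. That group is a four-membered carbon ring, and it stays untouched from left to right. C3 bears nothing beyond C9 and O6. C7, the carbon of the aldehyde `C[CH:7]=[O:8]`, bears a methyl group and a hydrogen. In the product, C7 carries four different neighbours, the methyl group, the hydrogen, O4 and O8, and it is drawn with one configuration.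

So you have the structures. Where on the path between them does the saddle point of this step lie?

Energies are electronic, at B3LYP-D3(BJ)/def2-SVP in the gas phase, counted from the complex of the two partners; how far a bond has come means the share made of its change in Wiberg bond order between the path's two ends. This step's barrier is 9.3 kcal/mol and its reaction energy -27.2 kcal/mol. At the saddle point O4-C7 measures 2.26 Å (bond order 0.13) and C3-O8 measures 2.09 Å (bond order 0.21). 17%: so far, on the mean, the two forming bonds have come at the saddle point; over 136 steps of the class, computed alike, the median is 24%, and the middle eight tenths run from 19% to 32%: this step lies under the lower end of that span. These steps split at their median reaction energy, -22.6 kcal/mol: the more downhill half has its saddle points at a median of 22%, the other half at 27%: in this class the bonds have come less far at the saddle points of the more downhill steps; this step is of the more downhill half. From class to class: of the 154 classes computed alike, the third whose median reaction energies are the most downhill (-108.0 kcal/mol to -35.0 kcal/mol) has its classes' saddle points at a median of 26%, the middle third 39%, the third at the uphill end (-10.0 kcal/mol to +38.3 kcal/mol) 51%; this step's class, at -22.6 kcal/mol, is of the middle third; for related steps textbooks know this direction, the more downhill the earlier the saddle point, as the Hammond postulate. A next step of this step's class has 8 points to allow for around the class's median: eight of ten or more of its steps keep within that; less far the more downhill that next step is.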